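In `N#C/[CH:9]=[CH:8]/[CH:7]=[CH2:3].c1ccc([C:2](c2ccccc2)=[S:4])cc1>>N#C[C@@H:9]1[CH:8]=[CH:7][CH2:3][S:4][C:2]1(c1ccccc1)c1ccccc1`, two bonds have to be made, C9-C2 and C3-S4. Reading the labels, C9 carries the cyano group and is one end of the carbon chain C9, C8, C7, C3, while C2 carries the two phenyl groups and is double-bonded to S4. C2-S4 drops to a single bond. C9-C8 drops to a single bond, C7-C3 drops to a single bond, and C8-C7 rises to a double bond. No atom leaves: S4 stays bonded to C2, and the ring of the drawn product has six members, C9, C8, C7, C3, S4 and C2. The step drawn here, read from left to right, is a hetero-Diels-Alder reaction of a diene with a thiocarbonyl compound.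

The saddle point of this step and the minima on both sides were optimised at B3LYP-D3(BJ)/def2-SVP in the gas phase, and every other level taken up here is a single point on those geometries. How high is the barrier at each level? How far does each level stand from the geometry's own? And what becomes of the reaction energy? Unless something else is named, an energy here is an electronic energy at B3LYP-D3(BJ)/def2-SVP in the gas phase and a barrier is counted from the separated molecules.

Four further levels were applied to these geometries, and they come here one functional after another, with two basis sets for the last of them. For the first of the four, with B3LYP-D3(BJ)/def2-SVP as the reference, B3LYP/6-31G(d)//B3LYP-D3(BJ)/def2-SVP gives a barrier, counted from the separated molecules, that is 17.9 kcal/mol higher, in electronic energy in the gas phase (this shift includes the effect of dropping the dispersion correction). The second has the basis set of the reference, and for it, with B3LYP-D3(BJ)/def2-SVP as the reference, PBE0-D3(BJ)/def2-SVP//B3LYP-D3(BJ)/def2-SVP gives a barrier, counted from the separated molecules, that is 2.1 kcal/mol lower, in electronic energy in the gas phase. The third brings in a new functional and a new basis set: with B3LYP-D3(BJ)/def2-SVP as the reference, ωB97X-D/6-311+G(d,p)//B3LYP-D3(BJ)/def2-SVP gives a barrier, counted from the separated molecules, that is 8.4 kcal/mol higher, in electronic energy in the gas phase. The fourth keeps that functional with a different basis set: with B3LYP-D3(BJ)/def2-SVP as the reference, ωB97X-D/def2-TZVP//B3LYP-D3(BJ)/def2-SVP gives a barrier, counted from the separated molecules, that is 9.0 kcal/mol higher, in electronic energy in the gas phase.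

With these differences in hand, what does each level assign to the barrier itself, in the same order of levels? As computed, with the saddle point and the minima on both sides kept as optimised at B3LYP-D3(BJ)/def2-SVP, the barrier in electronic energy above the separated molecules in the gas phase comes to 4.1 kcal/mol at B3LYP-D3(BJ)/def2-SVP, 22.0 kcal/mol at B3LYP/6-31G(d), 2.0 kcal/mol at PBE0-D3(BJ)/def2-SVP, 12.5 kcal/mol at ωB97X-D/6-311+G(d,p) and 13.1 kcal/mol at ωB97X-D/def2-TZVP.

The reaction energies remain, taken on the same minima and in the same order. In the calculation, the geometry's own level assigns the step a reaction energy that comes to -25.6 kcal/mol between the separate, relaxed molecules of the two sides, in electronic energy at B3LYP-D3(BJ)/def2-SVP in the gas phase. The first of the four single-point levels assigns it a reaction energy that comes to -8.2 kcal/mol between the separate, relaxed molecules of the two sides, in electronic energy at B3LYP/6-31G(d)//B3LYP-D3(BJ)/def2-SVP in the gas phase. For the second, the step has a reaction energy that comes to -35.3 kcal/mol between the separate, relaxed molecules of the two sides, in electronic energy at PBE0-D3(BJ)/def2-SVP//B3LYP-D3(BJ)/def2-SVP in the gas phase. The third assigns it a reaction energy that comes to -29.0 kcal/mol between the separate, relaxed molecules of the two sides, in electronic energy at ωB97X-D/6-311+G(d,p)//B3LYP-D3(BJ)/def2-SVP in the gas phase. The fourth closes the series with a reaction energy that comes to -27.8 kcal/mol between the separate, relaxed molecules of the two sides, in electronic energy at ωB97X-D/def2-TZVP//B3LYP-D3(BJ)/def2-SVP in the gas phase.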